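Start with the groups on the reacting atoms as drawn. In `CC(=O)[C:4]#[N+:5][O-:9]` an acetyl group is bonded to C4, the carbon at one end of the triple bond to N5; N5 carries a positive charge, and O9, bonded to N5, carries a negative one. In `C1CC[C:8](=[S:3])C1` C8 holds S3 through a double bond and has two methylene groups of its ring as carbon neighbours. The right side of the drawing is `CC(=O)[C:4]1=[N:5][O:9][C:8]2(CCCC2)[S:3]1`. As drawn, from left to right, this step is a 1,3-dipolar cycloaddition of a nitrile oxide to a thiocarbonyl group. Two bonds form: C4-S3 joins the sulfur to the carbon bearing the acetyl group, and O9-C8 joins the oxygen to the former thiocarbonyl carbon. S3-C8 drops to a single bond. C4-N5, a triple bond on the left, is drawn as a double bond on the right. The charges on N5 and O9 are gone, and the product is drawn neutral. The product has two rings of five atoms, and these rings share one carbon. That shared carbon is C8, bonded to O9, S3 and the two methylene groups. C4 is bonded to S3, N5 and the acetyl carbon. Each reaction energy is taken between the separate, relaxed molecules of the two sides; both levels are run on one set of geometries, from B3LYP-D3(BJ)/def2-SVP; the comparison is of electronic energies in the gas phase. From B3LYP-D3(BJ)/def2-SVP to B3LYP-D3(BJ)/def2-TZVP this step's reaction energy goes from -42.0 kcal/mol to -39.2 kcal/mol; the shift is +2.8 kcal/mol. Over 71 counted steps of this class, shifts run from +1.0 kcal/mol to +3.2 kcal/mol in eight cases of ten, with a median of +2.3 kcal/mol; among those counted, this step lies inside that span. For a further step in this class, the estimate of the reaction energy at B3LYP-D3(BJ)/def2-TZVP is the value at B3LYP-D3(BJ)/def2-SVP plus 2.3 kcal/mol; 1.3 kcal/mol is the margin, that span's farthest reach from its median; what the margin covers is the shift's spread among the counted steps, not the error of either level. On this step: -42.0 kcal/mol plus 2.3 kcal/mol gives -39.7 kcal/mol, where B3LYP-D3(BJ)/def2-TZVP gives -39.2 kcal/mol; the two values lie 0.5 kcal/mol apart, inside the margin. With the geometries unchanged, a better level, ωB97M-V/def2-TZVP, gives this step a reaction energy of -49.7 kcal/mol.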